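`C1CC1[C@H:2]([O:1][CH:7]=[CH2:6])[CH:5]=[CH2:8]`

Before any number is quoted for this step, it is worth asking what the number belongs to. Six atoms carry all the change: O1, C2, C5, C8, C6 and C7, and at the transition state they close into a ring of six atoms, which the optimised structure has as a boat. The reactant `C1CC1[C@H:2]([O:1][CH:7]=[CH2:6])[CH:5]=[CH2:8]` is already a chain of five bonds through these atoms: C8 to C5, C5 to C2, C2 to O1, O1 to C7, C7 to C6. Only the two methylene ends, C6 and C8, are unconnected. A cyclopropyl group stands on C2 and takes no part in the bond changes.

Reading on to the product `C1CC1/[CH:2]=[CH:5]/[CH2:8][CH2:6][CH:7]=[O:1]`, the bookkeeping is plain. C6-C8 forms. O1-C2 breaks. C7-O1 rises to a double bond and becomes the aldehyde group, and C2-C5 rises to a double bond next to the cyclopropyl group. C6-C7 drops to a single bond, and C5-C8 drops to a single bond.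

So much for what changes. How high is the saddle point? That question cannot be answered until one knows what kind of energy is meant, from where it is counted, and with which method. The convention comes ahead of any value: what follows is electronic energy at ωB97M-V/def2-TZVP on geometries from B3LYP-D3(BJ)/def2-SVP in the gas phase wherever nothing else is named, with each barrier counted from the reactant at its lowest located minimum. Under that convention the climb to the boat comes out as a barrier of 34.6 kcal/mol in electronic energy above the reactant at its lowest located minimum at ωB97M-V/def2-TZVP//B3LYP-D3(BJ)/def2-SVP in the gas phase.

Is that the only number this saddle point can carry? The geometries can be kept as they are while the energy is taken again by other methods, and then the barrier in electronic energy above the reactant at its lowest located minimum in the gas phase, always with the saddle point and the minima on both sides as optimised at B3LYP-D3(BJ)/def2-SVP, comes to 28.2 kcal/mol at B3LYP-D3(BJ)/def2-SVP, 28.1 kcal/mol at B3LYP/6-31G(d), 27.0 kcal/mol at B3LYP-D3(BJ)/6-31G(d), 33.9 kcal/mol at ωB97X-D/def2-TZVP and 34.6 kcal/mol at ωB97M-V/def2-TZVP.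

How does each stand against the method that supplied the geometries? The calculation takes them one by one. To begin, set against B3LYP-D3(BJ)/def2-SVP, B3LYP/6-31G(d)//B3LYP-D3(BJ)/def2-SVP moves the barrier, counted from the reactant at its lowest located minimum, by 0.1 kcal/mol, which counts as about the same, both in electronic energy in the gas phase. Next, set against B3LYP-D3(BJ)/def2-SVP, B3LYP-D3(BJ)/6-31G(d)//B3LYP-D3(BJ)/def2-SVP lowers the barrier, counted from the reactant at its lowest located minimum, by 1.2 kcal/mol, both in electronic energy in the gas phase. Then, set against B3LYP-D3(BJ)/def2-SVP, ωB97X-D/def2-TZVP//B3LYP-D3(BJ)/def2-SVP raises the barrier, counted from the reactant at its lowest located minimum, by 5.7 kcal/mol, both in electronic energy in the gas phase.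

What does a surrounding medium do to the same saddle point? Four continuum descriptions were tried, and each gets a sentence to itself. To start, going from the gas phase to a conductor-like polarizable continuum model of toluene at B3LYP-D3(BJ)/def2-SVP, in electronic energy, lowers the barrier, counted from the reactant at its lowest located minimum, by 1.2 kcal/mol. Then, going from the gas phase to the SMD (solvation model based on density) continuum model of toluene at B3LYP-D3(BJ)/def2-SVP, in electronic energy, lowers the barrier, counted from the reactant at its lowest located minimum, by 1.5 kcal/mol. Next, going from the gas phase to a conductor-like polarizable continuum model of acetonitrile at B3LYP-D3(BJ)/def2-SVP, in electronic energy, lowers the barrier, counted from the reactant at its lowest located minimum, by 2.3 kcal/mol. Finally, going from the gas phase to the SMD (solvation model based on density) continuum model of acetonitrile at B3LYP-D3(BJ)/def2-SVP, in electronic energy, lowers the barrier, counted from the reactant at its lowest located minimum, by 2.3 kcal/mol.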